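`C[C@@:9]1([CH:8]=O)[CH:7]=[CH:5][CH:2]=[C:1]1CC#N`

The bonds C8-C7 and C8-C9 are the ones at issue in `C[C@@:9]1([CH:8]=O)[CH:7]=[CH:5][CH:2]=[C:1]1CC#N>>C[C:9]1=[C:1](CC#N)[CH:2]=[CH:5][C@H:7]1[CH:8]=O`. C8-C7 forms and C8-C9 breaks. The step drawn here, read from left to right, is a [1,5]-sigmatropic shift of an acyl group around a cyclopentadiene ring.

The reactant has a ring of five carbons. C9 carries a methyl group and the formyl group, whose carbon is C8, and C1 carries the cyanomethyl group. C7 is the ring neighbour of C9 that receives C8, and in the product C7 holds the formyl group and a hydrogen. Around the ring, C9-C1 rises to a double bond, C5-C2 rises to a double bond, C7-C5 drops to a single bond and C2-C1 drops to a single bond.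

How high is the saddle point between these two structures? And which number deserves the name of the barrier, once several kinds of energy and two starting points are on the table?

Unless something else is named, an energy here is an electronic energy at ωB97M-V/def2-TZVP on geometries from B3LYP-D3(BJ)/def2-SVP in the gas phase, and a barrier is counted from the reactant at its lowest located minimum. On that convention the calculation finds a barrier of 15.8 kcal/mol in electronic energy above the reactant at its lowest located minimum at ωB97M-V/def2-TZVP//B3LYP-D3(BJ)/def2-SVP in the gas phase. Next in the sequence of energies comes a barrier of 14.8 kcal/mol in electronic energy with zero-point energy above the reactant at its lowest located minimum at ωB97M-V/def2-TZVP//B3LYP-D3(BJ)/def2-SVP in the gas phase. As enthalpy, the same saddle point stands at a barrier of 14.6 kcal/mol in enthalpy above the reactant at its lowest located minimum at ωB97M-V/def2-TZVP//B3LYP-D3(BJ)/def2-SVP in the gas phase. On the geometry method alone, going from electronic energy to enthalpy at B3LYP-D3(BJ)/def2-SVP in the gas phase lowers the barrier, counted from the reactant at its lowest located minimum, by 1.2 kcal/mol.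

The free energy of activation is the difference in Gibbs energy between the transition state and the reactant at a stated temperature and standard state, the quantity that enters a rate expression. Its harmonic form comes out as a barrier of 15.3 kcal/mol in free energy (harmonic, 1 atm) above the reactant at its lowest located minimum at ωB97M-V/def2-TZVP//B3LYP-D3(BJ)/def2-SVP in the gas phase. Treating the low modes separately, the calculation arrives at a barrier of 15.2 kcal/mol in free energy (low modes after Grimme, 1 atm) above the reactant at its lowest located minimum at ωB97M-V/def2-TZVP//B3LYP-D3(BJ)/def2-SVP in the gas phase. What does the standard state do to these two values? The harmonic form then has a barrier of 15.3 kcal/mol in free energy (harmonic, 1 M) above the reactant at its lowest located minimum at ωB97M-V/def2-TZVP//B3LYP-D3(BJ)/def2-SVP in the gas phase, and the form with treated low modes has a barrier of 15.2 kcal/mol in free energy (low modes after Grimme, 1 M) above the reactant at its lowest located minimum at ωB97M-V/def2-TZVP//B3LYP-D3(BJ)/def2-SVP in the gas phase.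

From where is all this counted? The step starts from one molecule, so separated partners play no part in the count. One other count remains for this molecule. Counted that way, the saddle point has a barrier of 14.3 kcal/mol in electronic energy above the minimum at the reactant end of the path at ωB97M-V/def2-TZVP//B3LYP-D3(BJ)/def2-SVP in the gas phase.

And where does the step lead? The path has a reaction energy in electronic energy between the minima at the two ends of the path at ωB97M-V/def2-TZVP//B3LYP-D3(BJ)/def2-SVP in the gas phase that comes to -1.4 kcal/mol. It also has a reaction energy in electronic energy between the minima at the two ends of the path at B3LYP-D3(BJ)/def2-SVP in the gas phase that comes to -1.1 kcal/mol.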